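How high is the barrier for this step? Start with the drawing, a copper complex holding an alkene: `[Cu:1]<-1(<-[P:3](c2ccccc2)(c2ccccc2)c2ccccc2)(<-[CH2:4]=[CH:2]1[C@@]1(C)CC[C@]23[C@@]4(OC(=O)C3=C1)[C@H](C(C)(C)CCC4)C(=O)O2)[B:5]1OCCO1>>[Cu:1](<-[P:3](c1ccccc1)(c1ccccc1)c1ccccc1)[C@@H:2]([CH2:4][B:5]1OCCO1)[C@@]1(C=C2C(O[C@]34CCCC(C)([C@@H]4C(O[C@@]23CC1)=O)C)=O)C`. The step is the shift of a boryl group from copper to the end carbon of a bound alkene. Arrows in the drawing mark ligand atoms that lend electrons to the metal, and arrows from neighbouring carbons stand for one side-on hold. Here that unit is C2-C4, whose end carbon C4 carries only hydrogens and whose inner carbon C2 is bonded to a ring carbon bearing a methyl group. That ring carbon belongs to a fused polycyclic framework with two lactone rings and a second alkene. The ligands of Cu1 at the start include triphenylphosphine and a boryl group. The boron, B5, sits in a dioxaborolane ring. By the drawing, C4-B5 forms, and Cu1-B5 and Cu1-C4 break. Both geometries and energies were taken from a neural network potential, OrbMol v2; OrbMol v2 approximates ωB97M-V/def2-TZVPD, and a small network trained at that level on like steps corrected geometries and energies alike. The complex was computed as a singlet at all three points. Just this one step of the cycle was calculated. No other reactive group of the molecule was tested. The direction of addition was set by the drawing and not chosen by the calculation, and the direction with Cu1 on C4 is not told here.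

The forecaster had the structures, the type of step, the method and a remark on the start, and no number. The forecaster reasoned that boron kept an empty p orbital, only partly filled by the ring oxygens, and that B5 could therefore draw electron density from the alkene at its unhindered end while copper slid onto C2; that polarity is probably mistaken, as a boryl group on copper usually acts as the nucleophile, with the copper-boron bond donating to the alkene. It judged triphenylphosphine a moderate donor, which left copper fairly electrophilic and the alkene weakly held, and it took this as a sign of an easy migration with little steric cost from the compact boryl ring. It expected the polycyclic substituent beside C2 to push the barrier a little above that of a simple terminal alkene, as copper and the phosphine had to press toward the quaternary carbon while C2 pyramidalised. It reasoned that a strong carbon-boron bond and a copper-carbon bond, gained at the expense of a copper-boron bond and the alkene pi bond, made the step clearly downhill. It allowed that part of this gain was lost to the hindered secondary alkyl and the sparsely coordinated copper, with a little recovered through weak contact with a boronate oxygen or a carbon-carbon double bond. It concluded that so exothermic a step had an early saddle, with Cu1-B5 stretched only a little.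

Now to the calculation. The scale is gas-phase electronic energy, from the starting minimum. The step has to climb a barrier that comes to 10.4 kcal/mol. The path started from one starting conformer. Counted from the start, the final form is 23.8 kcal/mol lower, which leaves a barrier of 34.2 kcal/mol for the way back.

Turn next to the bonds around the metal. Cu1-B5 is 2.04 Å both at the outset and at the top, and Cu1-C4 is 2.04 Å at the outset, 1.98 Å at the top and 2.94 Å at the finish. At the top Cu1-C2 reads 2.00 Å; it is 2.16 Å at the outset and 1.97 Å at the finish. At the top Cu1-P3 comes to 2.17 Å; it is 2.27 Å at the outset and 2.21 Å at the finish. At the top C2-C4 reads 1.48 Å; it is 1.38 Å at the outset and 1.56 Å at the finish. C4-B5 is 1.56 Å at the finish. The saddle-point length of C4-B5 is left out, as the method fixes it less well.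

Set the forecast beside these results. On the barrier the forecaster gave 10.5 kcal/mol, which is 0.1 kcal/mol too high. For end minus start the guess stood at -21.0 kcal/mol, 2.8 kcal/mol too high. The guess for Cu1-B5 at the saddle point, 2.13 Å, lay 0.09 Å too long.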